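`CCO[C:1](C)=[CH2:8].C[C:3](=[O:7])[O:10][OH:2]>>CCO[C@:1]1(C)[CH2:8][O:2]1.C[C:3]([OH:7])=[O:10]`

`CC(C)[C:1](C)=[CH2:8].C[C:3](=[O:7])[O:10][OH:2]>>CC(C)[C@@:1]1(C)[CH2:8][O:2]1.C[C:3]([OH:7])=[O:10]`

One class holds both reactions shown: taken from left to right as drawn, either one is an epoxidation of an alkene by a peracid (the Prilezhaev reaction).

Single change between the two structures: the ethoxy member has an ethoxy group on C1, and the isopropyl member has an isopropyl group there. Left-hand side of each: two molecules, an alkene with its C8-C1 double bond, and the peracid. In the peracid, O2 carries H2 and is bonded to O10, O10 is bonded to C3, and O7 is double-bonded to C3. Right-hand side of each: again two molecules, an epoxide and a carboxylic acid.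

Bonds, told once for both reactions. New on the right are C8-O2, C1-O2 and H2-O7. The first two close a three-membered ring of C1, C8 and O2. Gone from the left are O2-H2 and O2-O10. C8-C1 drops to a single bond. In the acid, O10-C3 rises to a double bond and C3-O7 drops to a single bond.

Where the changed group sits: the ethoxy group is attached through its oxygen atom, the isopropyl group through its central carbon. On the left, that attachment is to C1, an alkene carbon. On the right, it is to C1 again, now a ring carbon bonded to O2. In both cases the group stands directly on an atom whose bonds change.

Neither the level nor the medium changes: each number is a reaction energy at B3LYP-D3(BJ)/def2-SVP in the gas phase; one definition serves both members: right-hand side less left-hand side, taken between the separate, relaxed molecules of the two sides; two reaction energies within 1.0 kcal/mol of each other are too close to call; otherwise the more negative one is named as the lower; neither kind of energy has structures of its own: structures and harmonic frequencies are those of B3LYP-D3(BJ)/def2-SVP; zero-point correction means adding, for each molecule, the energy that its harmonic vibrations keep at absolute zero.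

The reaction energies in electronic energy are -46.9 kcal/mol (the ethoxy member) and -50.2 kcal/mol (the isopropyl member); the two differ by 3.3 kcal/mol, with the isopropyl member the lower.

In the zero-point-corrected energy the reaction energy of the ethoxy member is -45.8 kcal/mol and that of the isopropyl member -48.9 kcal/mol; the difference comes to 3.1 kcal/mol, and the lower value belongs to the isopropyl member.

Subtracting the ethoxy member's reaction energy from the isopropyl member's gives the energy of a formal exchange: the isopropyl member's reaction forwards, the ethoxy member's backwards.

On going from electronic energy to the zero-point-corrected energy the reaction energy of the ethoxy member shifts by +1.1 kcal/mol, the one of the isopropyl member by +1.3 kcal/mol; the difference between the two changes by 0.2 kcal/mol, from -3.3 kcal/mol to -3.1 kcal/mol.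

For 570 pairs from 412 reactions of the class, the median shift of a reaction energy is 1.5 kcal/mol in size, the median change of a difference 0.1 kcal/mol; eight in ten differences change by 0.2 kcal/mol or less; a lower member can be named in electronic energy in 314 pairs: in the zero-point-corrected energy the same member is lower in 288, the other in none, and the call is too close in 26; this pair was itself counted.

If a further pair from the class is to be judged, carry the difference in electronic energy over unchanged; eight times out of ten the difference in the zero-point-corrected energy lies within 0.2 kcal/mol of that; the ranking is kept in 288 of 314 ranked pairs; the 0.1 kcal/mol of a difference compares with 1.5 kcal/mol for a reaction energy on its own: at least double; what is measured is the change of the kind of energy, not the error of the harmonic treatment.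

This pair's own difference changes by 0.2 kcal/mol between the two settings, within the rule's 0.2 kcal/mol; the ranking is the same both times: the isopropyl member lies lower in electronic energy and in the zero-point-corrected energy.

How often such an estimate holds was counted on some computed cases of the class; for further cases it may hold less often.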